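`CS[C:5](=[S:1])[O:3][C@H:7](C#N)[CH2:2]C(F)(F)F`

Which groups sit at the reacting atoms? C7 bears a cyano group and the oxygen O3, and its neighbour C2 bears a trifluoromethyl group and the hydrogen H2. O3 is joined to C5, which carries S1 by a double bond and also holds a sulfur with a methyl group. The reaction as drawn is `CS[C:5](=[S:1])[O:3][C@H:7](C#N)[CH2:2]C(F)(F)F>>CS[C:5]([SH:1])=[O:3].N#C/[CH:7]=[CH:2]\C(F)(F)F`.

The step drawn here, read from left to right, is a Chugaev elimination.

Which bonds change? H2-S1 forms, while H2-C2 and C7-O3 break. C2-C7 rises to a double bond, O3-C5 rises to a double bond and C5-S1 drops to a single bond. At the transition state the reacting atoms form a ring of six atoms.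

How high should the barrier be? The forecaster reasoned that the trifluoromethyl group would make H2 more acidic and ease its transfer to S1. The cyano group on C7 should resist any positive charge building up there as C7-O3 stretches. The forecaster judged that these two effects would roughly offset.

And the energy of the products? The forecaster reasoned that turning the thione into a carbonyl would be a gain, and that conjugation of the alkene with the cyano group would help. The cis placing of the cyano and trifluoromethyl groups should cost something, and the loss of the carbon-hydrogen bond should be costly too. The forecaster concluded that the step would be close to thermoneutral and slightly uphill.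

What does the calculation say of the barrier? Here the level is ωB97M-V/def2-TZVP//B3LYP-D3(BJ)/def2-SVP in the gas phase, energies are told in electronic energy and a barrier is measured from the reactant at its lowest located minimum, save where something else is named. The saddle point stands at a 45.6 kcal/mol barrier above the reactant at its lowest located minimum, in electronic energy at ωB97M-V/def2-TZVP//B3LYP-D3(BJ)/def2-SVP in the gas phase. The blind forecast of 37.0 kcal/mol for the barrier in electronic energy above the reactant at its lowest located minimum at ωB97M-V/def2-TZVP//B3LYP-D3(BJ)/def2-SVP in the gas phase lies 8.6 kcal/mol under the calculated value.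

Does the starting point of the count matter? The path has a starting point of its own. From there the climb comes to a 45.5 kcal/mol barrier above the minimum at the reactant end of the path, in electronic energy at ωB97M-V/def2-TZVP//B3LYP-D3(BJ)/def2-SVP in the gas phase.

What do other levels give for the same structures? With the saddle point and the minima on both sides kept as optimised at B3LYP-D3(BJ)/def2-SVP, the barrier in electronic energy above the reactant at its lowest located minimum in the gas phase comes to 37.9 kcal/mol at B3LYP-D3(BJ)/def2-SVP, 46.2 kcal/mol at M06-2X/6-311+G(d,p), 39.3 kcal/mol at PBE0-D3(BJ)/def2-TZVP, 43.5 kcal/mol at ωB97X-D/def2-TZVP and 45.6 kcal/mol at ωB97M-V/def2-TZVP. Each can be set beside the level that made the geometries. In electronic energy in the gas phase, the change from B3LYP-D3(BJ)/def2-SVP to M06-2X/6-311+G(d,p)//B3LYP-D3(BJ)/def2-SVP raises the barrier, counted from the reactant at its lowest located minimum, by 8.3 kcal/mol. Likewise, in electronic energy in the gas phase, the change from B3LYP-D3(BJ)/def2-SVP to PBE0-D3(BJ)/def2-TZVP//B3LYP-D3(BJ)/def2-SVP raises the barrier, counted from the reactant at its lowest located minimum, by 1.4 kcal/mol. And in electronic energy in the gas phase, the change from B3LYP-D3(BJ)/def2-SVP to ωB97X-D/def2-TZVP//B3LYP-D3(BJ)/def2-SVP raises the barrier, counted from the reactant at its lowest located minimum, by 5.6 kcal/mol.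

Where does the step lead? The step has a reaction energy that comes to 6.1 kcal/mol between the minima at the two ends of the path, in electronic energy at ωB97M-V/def2-TZVP//B3LYP-D3(BJ)/def2-SVP in the gas phase. It shows a reaction energy that comes to 5.5 kcal/mol between the minima at the two ends of the path, in electronic energy at B3LYP-D3(BJ)/def2-SVP in the gas phase. It ends with a reaction energy that comes to 11.7 kcal/mol between the separate, relaxed molecules of the two sides, in electronic energy at ωB97M-V/def2-TZVP//B3LYP-D3(BJ)/def2-SVP in the gas phase. The blind forecast of 3.0 kcal/mol for the reaction energy in electronic energy between the separate, relaxed molecules of the two sides at ωB97M-V/def2-TZVP//B3LYP-D3(BJ)/def2-SVP in the gas phase lies 8.7 kcal/mol under the calculated value.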